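`C/[CH:9]=[N:6]\[C:8](O)=[C:3](/C)O`

Which bonds have to be made and broken among C3, C8, N6 and C9? Take the step as drawn, and you can read them off: `C/[CH:9]=[N:6]\[C:8](O)=[C:3](/C)O>>C[CH:9]1[N:6]=[C:8](O)[C:3]1(C)O`. This step is classed by the bonds that change in it: a carbon-carbon bond forms, a carbon-nitrogen single bond becomes a double bond, a carbon-carbon double bond becomes a single bond and a carbon-nitrogen double bond becomes a single bond; the other members are steps that start from one molecule, taken from a public data set and computed anew, that share this pattern. For the class it counts which bonds change and which of them share an atom, nothing else in the molecule; no member has more than 10 non-hydrogen atoms.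

What are you looking at on the left? You have an open chain with two double bonds, C9-N6 and C8-C3, joined through the single bond C8-N6. C9 carries a methyl group and a hydrogen. C8 carries a hydroxyl group. C3, at the other end of the chain, carries a methyl group and a hydroxyl group. Which atoms meet? The two ends of the chain do: C3-C9 forms, and that is the one new bond. Does anything break outright? Nothing comes apart, and every other change is a change of order. C8-C3 drops to a single bond, C9-N6 drops to a single bond, and C8-N6 rises to a double bond. At the saddle point the reacting atoms form a ring of four atoms. And on the right? You have a four-membered ring in which C3 and C9 are now saturated carbons, each bearing a methyl group beside its hydroxyl group or hydrogen, while C8 holds its hydroxyl group on the ring's double bond to N6.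

Barriers from the minimum at the reactant end of the path, in electronic energy, in the gas phase, on geometries optimised at B3LYP-D3(BJ)/def2-SVP. 35.5 kcal/mol at B3LYP-D3(BJ)/def2-SVP, 35.1 kcal/mol at ωB97M-V/def2-TZVP: this step's barrier moves by -0.4 kcal/mol between the two. Over 289 steps of the class, computed alike, that change has a median of -0.8 kcal/mol; its middle eight tenths run from -3.4 kcal/mol to +0.7 kcal/mol: this step lies inside that span. Here the allowance outweighs the class's median move, -0.8 kcal/mol; the barrier at ωB97M-V/def2-TZVP of a next step computed alike is estimated by its barrier at B3LYP-D3(BJ)/def2-SVP with the class's median added, give or take 2.6 kcal/mol: in the class itself that held for eight of ten or more of the steps. Left as it stands, this step's 35.5 kcal/mol at B3LYP-D3(BJ)/def2-SVP lies 0.4 kcal/mol from its barrier at ωB97M-V/def2-TZVP; the sum with the median, 34.7 kcal/mol, is 0.4 kcal/mol off, within the allowance. This step is one of the 289 steps counted.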